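Take the bonds to be made and broken straight from the drawing: `CC(=O)Oc1cccc([C:8]#[N+:3][S-:9])c1.C[CH:6]=[CH2:5]>>CC(=O)Oc1cccc([C:8]2=[N:3][S:9][CH2:5][C@@H:6]2C)c1`. The step drawn here, read from left to right, is a 1,3-dipolar cycloaddition of a nitrile sulfide to an alkene.

C8-C6 and S9-C5 are the two new bonds on the product side. C8-N3 is a triple bond on the reactant side and a double bond on the product side, and C6-C5 drops to a single bond. Neither of these two comes apart, and the drawing marks no bond as lost outright.

The first reactant, `CC(=O)Oc1cccc([C:8]#[N+:3][S-:9])c1`, is a benzene ring with two substituents meta to each other. One is an acetate ester, attached to the ring through its single-bonded oxygen. The other is the unit of C8, N3 and S9, with C8 bonded directly to a ring carbon. N3 carries a formal positive charge and S9 a formal negative charge. The second reactant, `[CH2:5]=[CH:6]C`, is propene: C5 is its methylene end, and C6 carries the methyl group and one hydrogen.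

The product, `CC(=O)Oc1cccc([C:8]2=[N:3][S:9][CH2:5][C@@H:6]2C)c1`, has a five-membered ring made of C8, N3, S9, C5 and C6, and it carries no formal charges. The methyl-bearing carbon C6 is bonded to C8, the carbon that bears the benzene ring, and the methylene end C5 is bonded to sulfur. C6 is drawn as a stereocentre, with one configuration given.

Electronic energies in the gas phase are used throughout; each reaction energy is taken between the separate, relaxed molecules of the two sides; both levels are run on one set of geometries, from B3LYP-D3(BJ)/def2-SVP. The reaction energy of this step is -45.1 kcal/mol at B3LYP-D3(BJ)/def2-SVP, -53.9 kcal/mol at ωB97M-V/def2-TZVP: a shift of -8.8 kcal/mol. Among the 792 steps counted for this class, the shift has its median at -7.6 kcal/mol; -9.4 kcal/mol to -6.3 kcal/mol holds eight of ten; this step, one of those counted, lies inside that span. As to a further step of the class, the class's rule gives that step's reaction energy at ωB97M-V/def2-TZVP as the one at B3LYP-D3(BJ)/def2-SVP less 7.6 kcal/mol, give or take 1.8 kcal/mol, that span's farthest reach from its median; it is the shift's spread that the margin measures: how near either level comes to the true value is another matter. Worked on this step, -45.1 kcal/mol less 7.6 kcal/mol makes -52.7 kcal/mol, against -53.9 kcal/mol at ωB97M-V/def2-TZVP; the two values lie 1.2 kcal/mol apart, inside the margin.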